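What can be read off the drawing, before anything is assumed? The reactant `O=[S:3]1(=O)[CH2:8][CH:7]=[CH:6][C@H:1]1c1ccccn1` has a five-membered ring. S3 carries two oxygens and is bonded to both C1 and C8. C1 bears a pyridyl ring, attached through the ring carbon next to nitrogen. C8 is a plain methylene. C6 and C7 are the two alkene carbons, each with one hydrogen.

The reaction arrow adds what must change. C1-S3 and C8-S3 break, and sulfur dioxide leaves. C8-C7 and C6-C1 rise to a double bond, and C7-C6 drops to a single bond. The four carbons stay behind as a diene still carrying the pyridine ring. The drawing shows the start and the end, and that is all it shows. Four things remain to be settled: how many stages the path has, where its top lies, how high that top is, and how the two bonds to sulfur compare on the way.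

From these structures one would expect both bonds to sulfur to break in one stage, through a single transition state. The forecaster reasoned that the pyridyl ring would spread out the character developing on C1. C1-S3 should then be the weaker bond, and it should change before C8-S3. The forecaster expected a central transition state. It reasoned that the reaction would be endothermic and that the transition state would gain much of the product conjugation. The forecaster judged that the loss of two bonds to sulfur would be partly repaid by cyclic delocalization in the transition state. It reasoned that conjugation of the diene with the pyridine ring should trim the barrier as well.

Each of these claims needs a number, and each number needs its terms: the level is B3LYP-D3(BJ)/def2-SVP in the gas phase and the energies are given in electronic energy, unless something else is named; a barrier is counted from the minimum at the reactant end of the path. Any statement on how far a bond has changed needs a measure too: the bond orders are of Wiberg's kind, in the IAO basis and the charges are IAO charges.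

What do the two bonds to sulfur look like near the start? 2% into the stretch of the path in which the bonds change, the electronic energy at B3LYP-D3(BJ)/def2-SVP in the gas phase stands at 4.1 kcal/mol above the minimum at the reactant end of the path; C8-S3 is 1.86 Å long (bond order 0.72), C1-S3 is 1.93 Å long (0.65).

The next place to inspect is the top of the path. Where does it lie? The transition state lies at 52% of the stretch of the path in which the bonds change. And how do the two bonds to sulfur stand there? 52% into the stretch of the path in which the bonds change, the electronic energy at B3LYP-D3(BJ)/def2-SVP in the gas phase stands at 15.4 kcal/mol above the minimum at the reactant end of the path; C8-S3 is 2.20 Å long (bond order 0.42), C1-S3 is 2.41 Å long (0.28). For the place of the saddle point, the blind forecast that the transition state would be central holds: judged by how far the bond changes have come, the transition state is central.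

How many stages does the path have? The forecast that the path would run in one stage holds: the path has a single stage.

How high is the top? The calculation finds a barrier of 15.4 kcal/mol in electronic energy above the minimum at the reactant end of the path at B3LYP-D3(BJ)/def2-SVP in the gas phase. A second level belongs right beside it, with a barrier of 28.8 kcal/mol in electronic energy above the minimum at the reactant end of the path at ωB97M-V/def2-TZVP//B3LYP-D3(BJ)/def2-SVP in the gas phase. The blind forecast of 29.0 kcal/mol for the barrier in electronic energy above the minimum at the reactant end of the path at B3LYP-D3(BJ)/def2-SVP in the gas phase came out 13.6 kcal/mol too high.

That leaves the comparison of the two bonds to sulfur. How do they stand against each other at the saddle point? C1-S3 is further along than C8-S3 at the transition state. Each bond also has its own midpoint along the stretch: C1-S3 is half changed at 43% of the stretch of the path in which the bonds change, and C8-S3 is half changed at 55% of that stretch. As to the sequence, the blind forecast that C1-S3 would change before C8-S3 along the path has the numbers leaning its way: they put C1-S3 ahead, though not by enough on every measure for a firm call.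

What remains of the two bonds to sulfur at the product end? 99% into the stretch of the path in which the bonds change, the electronic energy at B3LYP-D3(BJ)/def2-SVP in the gas phase stands at 4.2 kcal/mol above the minimum at the reactant end of the path; C8-S3 is 2.86 Å long (bond order 0.06), C1-S3 is 2.80 Å long (0.06).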